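`CC[S+:4]([CH2:5][CH3:7])[CH-:8]c1cccc(Cl)c1`

H7-C8 has to be made, and H7-C7 and C5-S4 have to be broken, in `CC[S+:4]([CH2:5][CH3:7])[CH-:8]c1cccc(Cl)c1>>[CH2:7]=[CH2:5].CC[S:4][CH2:8]c1cccc(Cl)c1`. The step drawn here, read from left to right, is an alpha',beta elimination of a free sulfonium ylide over five centres, the ylide carbon taking the beta hydrogen, giving an alkene and a sulfide. The reactant `CC[S+:4]([CH-:8]c1cccc(Cl)c1)[CH2:5][CH3:7]` is a neutral molecule with two formal charges: S4 carries the positive one and its neighbour C8 the negative one. S4 bears three carbon substituents. One is C8, one is an unlabelled ethyl group, and one is the ethyl group made of C5 and C7, with C5 on sulfur. C7 is the methyl end of that group and carries H7 along with two further hydrogens, while C5 carries two hydrogens. C8 carries one hydrogen and a phenyl ring, and the chlorine stands meta to C8 on that ring. H7 passes from C7 to C8, and S4 releases C5. C7-C5 rises to a double bond, and these two carbons leave as ethene, `C=C`. In the sulfide `CC[S:4][CH2:8]c1cccc(Cl)c1`, C8 is a methylene carbon between S4 and the ring, and S4 is a neutral sulfur with two carbon substituents. On geometries from B3LYP-D3(BJ)/def2-SVP throughout: electronic energies in the gas phase, with barriers from the reactant at its lowest located minimum. 14.1 kcal/mol at B3LYP/def2-SVP, 13.1 kcal/mol at B3LYP-D3(BJ)/def2-SVP: this step's barrier moves by -1.0 kcal/mol between the two. The class's own record, 62 steps computed alike: a median move of +0.2 kcal/mol, eight of ten from -0.9 kcal/mol to +0.8 kcal/mol: this step lies under the lower end of that span. The class's median move, +0.2 kcal/mol, is slight, and the allowance is what counts; take the barrier at B3LYP/def2-SVP of a next step computed alike and add the median of its class; the barrier at B3LYP-D3(BJ)/def2-SVP should lie within 1.1 kcal/mol of that: in eight of ten cases or more a counted step stayed within the allowance. Taken as it is, this step's barrier at B3LYP/def2-SVP misses the one at B3LYP-D3(BJ)/def2-SVP by 1.0 kcal/mol; adding the median gives 14.3 kcal/mol and leaves 1.2 kcal/mol: outside the allowance; on this step the median added makes the miss larger, not smaller. This step is not among the 62 steps counted. This step's barrier is better taken from ωB97M-V/def2-TZVP, which on the same geometries gives 22.5 kcal/mol.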